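In `C(CCCC1=C([C@@]2(CN(C)C[C@@H]2C1)[C:5](=[CH2:7])c1ccccc1)c1ccccc1)CC.C[C:3](C)C>>CCCCCCC1C[C@H]2CN(C)C[C@@]2([C:5](c2ccccc2)[CH2:7][C:3](C)(C)C)C=1c1ccccc1`, C5 bears a phenyl group and a quaternary ring carbon, C7 is a methylene carbon with two hydrogens, and C3 carries three methyl groups. The substrate holds the alkene carbons C5 and C7, and the tert-butyl radical brings C3.

Which bonds change? C7-C3 forms, and C7-C5 becomes single. In the product the radical centre is C5. The drawing shows an addition of a carbon radical to the methylene end of a vinyl arene.

What might the structures alone lead one to picture? The forecaster reasoned that the phenyl group on C5 would delocalize the developing radical, so the transition state should be early. An early transition state should have a forming C7-C3 bond well beyond a normal single bond. The forecaster assumed that the alkene lacked a strongly electron-withdrawing group for a large polar acceleration. The methyl groups on C3 should repel the hydrogens on C7. The substituent on C5 might twist the phenyl ring out of conjugation with the alkene. Stiffening soft intermolecular modes at the saddle point should add a free-energy cost.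

How long are the two bonds at the transition state? The optimised saddle point has C7-C3 at 2.30 Å at the saddle and a C7-C5 distance of 1.37 Å in the transition structure. The forecast of 2.35 Å for C7-C3 proved 0.05 Å too long. The reactant has C7-C5 at 1.33 Å at the reactant end. The product has C7-C5 at 1.51 Å in the path's last minimum and a C7-C3 distance of 1.56 Å at the product end.

How large is the barrier? For the energies, the zero is the complex of the two partners, with gas-phase free energy (1 atm, 298 K, low modes after Grimme). The source of energies and coordinates is the neural network potential OrbMol v2. The step faces a 9.5 kcal/mol barrier. The blind guess of 7.0 kcal/mol for the barrier was 2.5 kcal/mol too low. The start is one located arrangement of the partners, in one conformer, which need not be the lowest.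

What energy does the whole step carry? The calculation arrives at a reaction energy of -19.4 kcal/mol, from one end of the path to the other. The potential mimics ωB97M-V with def2-TZVPD.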